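Start with what sits where. In `[CH3:9][OH:7]`, C9 carries the hydroxyl oxygen O7, O7 carries H7, and H9 is one of the hydrogens on C9. Nothing else is attached, so this is about as small as an alcohol gets. In `[O:5]=[CH:4]Cc1cccc(Cl)c1`, C4 is an aldehyde carbon, double-bonded to O5, and next to it stands a methylene group that links it to a benzene ring bearing a chlorine.

The step as drawn is `[CH3:9][OH:7].Clc1cccc(C[CH:4]=[O:5])c1>>[CH2:9]=[O:7].Clc1cccc(C[CH2:4][OH:5])c1`.

As drawn, from left to right, this step is an uncatalysed transfer of two hydrogens from an alcohol to a carbonyl group.

H9 has to go from C9 to C4, and H7 from O7 to O5. So H9-C9 and O7-H7 break, while H9-C4 and H7-O5 form. C9-O7 rises to a double bond and C4-O5 drops to a single bond.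

The forecaster reasoned that no metal or Lewis acid would be there to polarize the carbonyl group, and that H9 would have to leave a carbon that is not activated. Both features should push the barrier up. The forecaster reasoned that the step would cost energy overall, so the transition state should lie late. The forecaster thought that H7 would be mobile from the outset, so O7-H7 should change before H9-C4. The forecaster concluded that both transfers would complete through one transition state with no intermediate, so the path should run in one stage.

Now for the numbers: unless something else is named, an energy here is an electronic energy at B3LYP-D3(BJ)/def2-SVP in the gas phase, and a barrier is counted from the complex of the two partners. The bond orders are of Wiberg's kind, in the IAO basis.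

Watch H9 on its way from C9 to C4, and H7 on its way from O7 to O5: At 25% of the stretch of the path in which the bonds change the electronic energy at B3LYP-D3(BJ)/def2-SVP in the gas phase is 17.1 kcal/mol above the complex of the two partners, with H9-C4 at 1.72 Å (bond order 0.10), H7-O5 at 1.50 Å (0.15), H9-C9 at 1.12 Å (0.84), O7-H7 at 0.98 Å (0.72).

Where does the transition state lie? The transition state lies at 51% of the stretch of the path in which the bonds change.

How far have the bonds come by then? The blind forecast that the transition state would be late does not hold: judged by how far the bond changes have come at the transition state, 51% on average (under 40% early, over 60% late), the transition state is central; the per cent of the stretch says where it lies on the way, which is another measure.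

How high is the climb? The calculation returns a barrier of 36.9 kcal/mol in electronic energy above the complex of the two partners at ωB97M-V/def2-TZVP//B3LYP-D3(BJ)/def2-SVP in the gas phase. The path's own figure is a barrier of 30.8 kcal/mol in electronic energy above the complex of the two partners at B3LYP-D3(BJ)/def2-SVP in the gas phase. The blind forecast of 42.0 kcal/mol for the barrier in electronic energy above the complex of the two partners at B3LYP-D3(BJ)/def2-SVP in the gas phase came out 11.2 kcal/mol too high.

Do the bonds to H7 and H9 change together or one after the other? At the transition state, H9-C4, H7-O5, H9-C9 and O7-H7 are about equally far along. O7-H7 reaches half of its change at 51% of the stretch of the path in which the bonds change, and H9-C4 reaches half of its change at 52% of that stretch. On O7-H7 against H9-C4: the blind forecast that O7-H7 would change before H9-C4 along the path stays open: the calculation does not settle it. The forecast that the path would run in one stage holds: along the path the bonds change in one stage.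

Look once more at H9 and H7, now on the far side of the summit: at 95% of the stretch of the path in which the bonds change the electronic energy at B3LYP-D3(BJ)/def2-SVP in the gas phase is 13.7 kcal/mol above the complex of the two partners, with H9-C4 at 1.11 Å (bond order 0.88), H7-O5 at 0.98 Å (0.76), H9-C9 at 1.88 Å (0.07), O7-H7 at 1.61 Å (0.11). At 95% of that stretch the path is not yet at its end: the energy there lies 10.9 kcal/mol above the minimum at the product end of the path. The step carries a reaction energy in electronic energy between the minima at the two ends of the path at B3LYP-D3(BJ)/def2-SVP in the gas phase that comes to 2.8 kcal/mol.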